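The reactant is an open chain in which a methoxy group is bonded to an amine nitrogen, that nitrogen to a methylene carbon, and the methylene carbon to a hydrazine unit: `C[O:2][NH:4][CH2:8][NH:1]N>>C[O:2][CH2:8][NH:4][NH:1]N`. In the product the methoxy oxygen is bonded to the methylene carbon and three nitrogen atoms stand in a row. As drawn, N4-N1 and C8-O2 form, while C8-N1 and N4-O2 break, and the reacting atoms make a ring of four atoms at the transition state.

Reactant end of the path, transition state, product end: in that order, the labelled atoms' IAO charges, at B3LYP-D3(BJ)/def2-SVP, in e: N1 -0.30, -0.20, -0.22; C8 -0.03, 0.06, 0.07; O2 -0.33, -0.61, -0.38; N4 -0.24, -0.27, -0.33. O2 is the oxygen of the methoxy group, bonded on one side to a methyl carbon that keeps its place throughout, and O2 is more negative at the transition state than at either end of the path: by 0.28 e than at the reactant end, by 0.23 e than at the product end. Summed without regard to sign, the charge on the labelled atoms is larger at the transition state than at either end of the path.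

The Wiberg bond orders (IAO basis, at B3LYP-D3(BJ)/def2-SVP) of the bonds that change, again at the reactant end of the path, the transition state and the product end: N4-N1 0.03, 0.59, 1.02; C8-O2 0.02, 0.26, 0.98; C8-N1 1.03, 0.62, 0.02; N4-O2 0.96, 0.25, 0.05. N4-O2 is the link between the methoxy oxygen and the amine nitrogen of the reactant, and C8-O2 is the ether link to the methylene carbon in the product; of the bonds that form or break, N4-O2, which breaks, has come furthest at the transition state, 78% of its change in bond order, and C8-O2, which forms, least, 25%. Over the bonds that form or break (N4-N1, C8-O2, C8-N1 and N4-O2) the synchronicity at the transition state comes to 0.77; at 1 all of them would have gone through the same share of their change in bond order. Reactant end of the path, transition state, product end: in that order, the sum of the Wiberg orders of the changing bonds that end at one atom: O2 (C8-O2 and N4-O2): 0.98, 0.51, 1.03, the transition state's the lowest of the three. Where a labelled atom with two or more changing bonds is more negative at the transition state than at either end of the path, the sum of these bonds' orders is lowest at the transition state, by 0.10 or more against both ends, in 95 of every 100 such atoms in the steps computed for this set as this one was, neither lowest nor highest by that much in 5, and highest in 0; O2 belongs to the 95 with the lowest sum at the transition state. For this exchange of places between the methylene carbon C8 and the amine nitrogen N4 in the chain, the calculation gives a barrier of 79.1 kcal/mol in electronic energy above the minimum at the reactant end of the path at ωB97M-V/def2-TZVP//B3LYP-D3(BJ)/def2-SVP in the gas phase.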